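In `C[SiH:7](C)[C:4](c1ccccc1F)=[O:6]>>C[SiH:7](C)[O:6][C:4]c1ccccc1F`, the left-hand carbon C4 bears the carbonyl oxygen O6, the silicon Si7 and a benzene ring with a fluorine on it. As drawn, from left to right, this step is a 1,2-shift of silicon from carbon to oxygen in an acylsilane.

The reactant is an acylsilane in which C4 and O6 share a double bond. Si7 is attached to C4 and also carries two methyl groups and one hydrogen. On the ring, the fluorine stands on the carbon next to the ring carbon attached to C4. The product is an isomer of this molecule, with the atoms now linked in a chain from Si7 through O6 to C4. On the product side there is one new bond: Si7-O6 forms. One bond is gone: Si7-C4 breaks. C4-O6 drops to a single bond.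

Each of the three reacting atoms has a new count of neighbours or a new partner. O6 has one neighbour on the left and two on the right. Si7 trades a carbon neighbour for an oxygen neighbour. C4 has three neighbours on the left and two on the right. In the product, C4 is drawn with two bonds, no hydrogen and no charge. The product is a carbene, and the silicon-bearing oxygen O6 sits directly on its carbene carbon.

Geometries, harmonic frequencies and energies are all computed at B3LYP-D3(BJ)/def2-SVP in the gas phase; in this class one molecule becomes another; both reaction energies are differences between the reactant and the product, each at its lowest located minimum, product side less reactant side. This step's reaction energy: 32.4 kcal/mol in electronic energy, 31.6 kcal/mol with zero-point energy; the correction is -0.8 kcal/mol. Every vibration keeps some energy even at absolute zero, its zero-point energy; as many molecules leave as entered, and what changes is how stiff the vibrations are. Over 14,077 computed steps of every class in which one molecule becomes another (up to 26 non-hydrogen atoms), around a median of 0.0 kcal/mol, four in five of the corrections lie from -0.9 kcal/mol to +1.8 kcal/mol; for any such step of a class not counted here the electronic reaction energy stands as the estimate; margin 1.8 kcal/mol. -0.7 kcal/mol is the median correction of 105 counted steps of this one class; four in five of them lie from -0.9 kcal/mol to -0.3 kcal/mol; this step lies inside that range. The class's rule gives a further step's reaction energy with zero-point energy as its electronic reaction energy less 0.7 kcal/mol, give or take 0.4 kcal/mol, as far as that range reaches from the median; the margins told here describe the correction's spread, not the reaction energy's accuracy. On this step the coarser rule adds nothing: 32.4 kcal/mol against 31.6 kcal/mol computed, 0.8 kcal/mol apart, inside the coarser rule's margin of 1.8 kcal/mol. The class's rule, worked likewise: 32.4 kcal/mol less 0.7 kcal/mol gives 31.7 kcal/mol, 0.1 kcal/mol from the computed 31.6 kcal/mol, inside the class's margin of 0.4 kcal/mol; the nearer estimate is the class's.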